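`Cl[C:6]1=[C:2](C2CC2)[O:3][C:1](=[O:10])[C:7]1=[O:8]>>[O+:10]#[C-:1].Cl[C:6]([C:2](C1CC1)=[O:3])=[C:7]=[O:8]`

`Fc1ccc([C:2]2=[C:6](Cl)[C:7](=[O:8])[C:1](=[O:10])[O:3]2)cc1>>[O+:10]#[C-:1].Fc1ccc([C:2](=[O:3])[C:6](Cl)=[C:7]=[O:8])cc1`

Each of the two reactions drawn here, read from left to right, is a loss of carbon monoxide from a furan-2,3-dione to an alpha-oxoketene.

In the cyclopropyl member and the 4-fluorophenyl member alike, the reactant is built on the same five-membered ring, made up of C1, C7, C6, C2 and O3. C1 carries the exocyclic oxygen O10 and is bonded to the ring oxygen O3. C7 carries the exocyclic oxygen O8. C6 bears a chlorine atom and is joined to C2 by the double bond of the ring. The same change takes place in both reactions: O3-C1 and C1-C7 break, and no new bond forms between atoms that were apart. C1 departs with O10 as carbon monoxide, drawn with a triple bond, and the ring opens to a chain. In that chain O3-C2 rises to a double bond, C6-C2 drops to a single bond, and C7-C6 rises to a double bond. The second product is thus an open-chain alpha-oxoketene, in which C6 keeps its chlorine atom, C7 and O8 complete the ketene unit, and C2 and O3 form a ketone carbonyl group.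

One group differs, and it stands on C2. The cyclopropyl member has a three-membered carbon ring there, and the 4-fluorophenyl member has a benzene ring with fluorine on the carbon opposite the point of attachment. C2 belongs to neither breaking bond, and it is directly bonded to O3, one end of O3-C1. The group stays on C2 in the oxoketene.

No lower barrier is named where the two lie within 1.0 kcal/mol; a barrier means, for both members, the height above the reactant at its lowest located minimum; no structure is optimised anew for either level: the geometries are those of B3LYP-D3(BJ)/def2-SVP; the kind of energy and the medium stay the same throughout: electronic energy, in the gas phase.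

For the cyclopropyl member the barrier at B3LYP-D3(BJ)/def2-SVP is 30.9 kcal/mol, for the 4-fluorophenyl member it is 35.4 kcal/mol; the gap is 4.5 kcal/mol, and the lower barrier is the cyclopropyl member's.

At ωB97M-V/def2-TZVP the barrier is 30.4 kcal/mol for the cyclopropyl member and 33.0 kcal/mol for the 4-fluorophenyl member; the gap is 2.6 kcal/mol, and the lower barrier is the cyclopropyl member's.

Set against B3LYP-D3(BJ)/def2-SVP, ωB97M-V/def2-TZVP moves the cyclopropyl member's barrier by -0.5 kcal/mol and the 4-fluorophenyl member's by -2.4 kcal/mol; with its sign, as the 4-fluorophenyl member's barrier less the cyclopropyl member's, the gap reads +4.5 kcal/mol and then +2.6 kcal/mol: a move of 1.9 kcal/mol.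

Taking the counted pairs of the class together, 345 pairs of 238 reactions, the same change of level moves a barrier by 0.7 kcal/mol in the median and a pair's gap by 0.5 kcal/mol, sizes without sign; eight of ten gaps move by 1.9 kcal/mol or less; counted over the 196 pairs whose gap is called at B3LYP-D3(BJ)/def2-SVP: the same order at ωB97M-V/def2-TZVP in 171, the other order in 2, too close to call in 23; this pair is among those counted.

Where a further pair of the class comes in, carry the gap over from B3LYP-D3(BJ)/def2-SVP to ωB97M-V/def2-TZVP unchanged and allow 1.9 kcal/mol, which covers eight cases of ten; against a gap's 0.5 kcal/mol, a barrier's own median move is 0.7 kcal/mol: more, but not twice as much; the 1.9 kcal/mol comes from the spread of the gaps' moves and says nothing of the error of either level.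

This pair's own move of the gap, 1.9 kcal/mol, lies within the 1.9 kcal/mol that covers eight cases of ten; and the order stands: the lower barrier is the cyclopropyl member's at B3LYP-D3(BJ)/def2-SVP and at ωB97M-V/def2-TZVP.

How often such an estimate holds was counted on some computed cases of the class; for further cases it may hold less often.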